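Start with what the forecaster could see, and what it could not. It had the two structures and the bonds that change, and not one computed number. Here is the step as drawn: `C[CH:8]=[N+:4]=[N-:9].c1cc(C[C:5]#[CH:1])co1>>C[C@@H:8]1[N:4]=[N:9][C:5](Cc2ccoc2)=[CH:1]1`. As drawn, from left to right, this step is a 1,3-dipolar cycloaddition of a diazo compound to an alkyne. Partner A is `C[CH:8]=[N+:4]=[N-:9]`, which bears N4, C8 and N9, and partner B is `[CH:1]#[C:5]Cc1ccoc1`, which bears C1 and C5.

Now read the drawing with me. In partner A, C8 carries a methyl group and a hydrogen and is double-bonded to N4, and N4 is double-bonded to the terminal N9. N4 bears the positive formal charge and N9 the negative one. In partner B, C1 is the end of the triple bond and carries a hydrogen, while C5 carries a methylene group that leads to the furan ring. What must happen? C8-C1 forms and N9-C5 forms, and a five-membered ring of C8, N4, N9, C5 and C1 closes. In the product, C8-N4 drops to a single bond and C1-C5 drops to a double bond.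

How would you get from there to numbers? The forecaster reasoned that C8 was the nucleophilic end of partner A. It thought the methyl group on C8 would raise that electron density further. The forecaster judged C1 to be the slightly more electrophilic end of the triple bond, probably mistakenly, since an alkyl group usually makes the terminal carbon the more nucleophilic end. On the same premise it expected C5 to be a bit more electron-rich under its alkyl group, though C1 is probably the richer of the two. The forecaster concluded that C8-C1 would be shorter than N9-C5 at the transition state.

And the height? The forecaster reasoned that two molecules combining into one would pay an entropic penalty on top of the enthalpic barrier. It expected the methyl group on partner A to pull the free energy barrier down slightly and the alkyl group on partner B to push it up slightly.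

And the look of the transition state? The forecaster argued that a strongly exothermic reaction should have an early transition state, and it pictured both forming bonds as still long.

Now the calculation. Where do the two forming bonds stand at the saddle point? The optimised structure has a C8-C1 distance of 2.25 Å at the transition state. The forecast of 2.22 Å for C8-C1 came out 0.03 Å too short, which counts as a hit. Turn to the nitrogen end, where the structure has an N9-C5 distance of 2.38 Å. The forecast of 2.45 Å for N9-C5 came out 0.07 Å too long, which counts as a hit. Set beside these, the path closes on a C8-C1 distance of 1.49 Å at the product end of the path and an N9-C5 distance of 1.44 Å.

Lengths are one measure, and bond orders are another. The bond orders are of Wiberg's kind, in the IAO basis and the charges are IAO charges, at B3LYP-D3(BJ)/def2-SVP. At the transition state the two new bonds carry a C8-C1 bond order of 0.30 at the transition state and an N9-C5 bond order of 0.22. The bonds already present in the partners carry a C8-N4 bond order of 1.32, a C1-C5 bond order of 2.59 and an N4-N9 bond order of 2.28. How far have the new ones come? C8-C1 has covered 29% of the way to its product bond order, and N9-C5 has covered 21% of the way to its product bond order. The two forming bonds have made 25% of their change in bond order on average, with a synchronicity of 0.83 at the transition state. The blind forecast that the transition state would be early holds: this is an early transition state.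

Which way has charge moved between the partners? Partner A has given up 0.10 e of charge at the transition state, and partner B has taken up 0.10 e of charge at the transition state.

Energies come next. Energies are given in free energy (harmonic, 1 atm) at M06-2X/def2-TZVP//B3LYP-D3(BJ)/def2-SVP in the gas phase and a barrier is counted from the separated molecules, unless something else is named. Begin with the frontier orbitals, where partner A has the HOMO of partner A at -5.7 eV at B3LYP-D3(BJ)/def2-SVP and the LUMO of partner A at -1.2 eV at B3LYP-D3(BJ)/def2-SVP. Partner B has the HOMO of partner B at -6.4 eV at B3LYP-D3(BJ)/def2-SVP and the LUMO of partner B at 0.1 eV at B3LYP-D3(BJ)/def2-SVP. The gap from the HOMO of partner A to the LUMO of partner B at B3LYP-D3(BJ)/def2-SVP, 5.9 eV, is larger than the gap from the HOMO of partner B to the LUMO of partner A at B3LYP-D3(BJ)/def2-SVP, 5.2 eV.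

What does it cost to bring the partners into shape? The electronic distortion energy of partner B at B3LYP-D3(BJ)/def2-SVP in the gas phase, 8.0 kcal/mol, is smaller than that of partner A, 15.2 kcal/mol. The 15.2 kcal/mol of electronic energy to distort partner A, the 8.0 kcal/mol of electronic energy to distort partner B and the electronic interaction energy of -12.3 kcal/mol between them add up to the barrier of 10.9 kcal/mol in electronic energy above the separated molecules at B3LYP-D3(BJ)/def2-SVP in the gas phase. Over the whole step, the calculation has a reaction energy of -37.4 kcal/mol in free energy (harmonic, 1 atm) between the separate, relaxed molecules of the two sides at M06-2X/def2-TZVP//B3LYP-D3(BJ)/def2-SVP in the gas phase.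

That leaves the height you came for. Last comes a barrier of 28.7 kcal/mol in free energy (harmonic, 1 atm) above the separated molecules at M06-2X/def2-TZVP//B3LYP-D3(BJ)/def2-SVP in the gas phase. The blind forecast of 29.0 kcal/mol for the barrier in free energy (harmonic, 1 atm) above the separated molecules at M06-2X/def2-TZVP//B3LYP-D3(BJ)/def2-SVP in the gas phase came out 0.3 kcal/mol too high, which counts as a hit.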